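`O=[S:4]1(=O)[CH2:5][CH:8]=[C:1](C(F)(F)F)[CH2:2]1>>O=[S:4]=O.FC(F)(F)[C:1]([CH:8]=[CH2:5])=[CH2:2]`

`O=[S:4]1(=O)[CH2:5][CH:8]=[CH:1][CH2:2]1>>O=[S:4]=O.[CH2:5]=[CH:8][CH:1]=[CH2:2]`

The two reactions shown share their class: either one, taken from left to right as drawn, is a cheletropic loss of sulfur dioxide from a 3-sulfolene to a diene.

The trifluoromethyl member and the hydrogen member share one ring on the left-hand side: five atoms, joined in the sequence S4, C5, C8, C1, C2 and back to S4, with two oxygen atoms on the sulfur and a double bond between C8 and C1. The right-hand side of each reaction holds two separate molecules: sulfur dioxide and an open chain of the four carbons C5, C8, C1 and C2. Two bonds are gone on that side, C5-S4 and C2-S4, and the ring is open. C5-C8 rises to a double bond, C1-C2 rises to a double bond, and C8-C1 drops to a single bond. The one group that is changed stands on C1: the trifluoromethyl group in the trifluoromethyl member, a hydrogen atom in the hydrogen member. C1 is itself an atom whose bonds change, being the shared atom of C8-C1 and C1-C2. It is joined directly to C2, which loses its bond to S4, and C8 lies between it and C5. On the right-hand side the group stands on C1 as an inner carbon of the chain, next to the methylene end C2.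

Lower means more negative or less positive, and a lower member is named only where the two differ by more than 1.0 kcal/mol; the reaction energies compared come from the single level B3LYP-D3(BJ)/def2-SVP, for the gas phase; neither kind of energy has structures of its own: structures and harmonic frequencies are those of B3LYP-D3(BJ)/def2-SVP; a reaction energy is, for both members, the difference between the separate, relaxed molecules of the two sides, left-hand side subtracted from right-hand side; in the zero-point-corrected energy each molecule's electronic energy is raised by the zero-point energy of its harmonic vibrations.

In electronic energy the reaction energy of the trifluoromethyl member is 7.0 kcal/mol and that of the hydrogen member 6.0 kcal/mol, 1.0 kcal/mol from each other: no lower member is named.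

The reaction energies in the zero-point-corrected energy are 3.5 kcal/mol (the trifluoromethyl member) and 2.2 kcal/mol (the hydrogen member): the hydrogen member is lower in reaction energy by 1.3 kcal/mol.

Run the hydrogen member's reaction forwards and the trifluoromethyl member's backwards, on paper: the energy of that exchange is the hydrogen member's reaction energy less the trifluoromethyl member's.

As the kind of energy changes, the trifluoromethyl member's reaction energy shifts by -3.5 kcal/mol, the hydrogen member's by -3.8 kcal/mol; with its sign, the difference is -1.0 kcal/mol before and -1.3 kcal/mol after the change, 0.3 kcal/mol apart.

From 286 reactions of this class 406 pairs were formed and counted: the median sizes are 3.5 kcal/mol for the shift of a reaction energy and 0.2 kcal/mol for the change of a difference; in eight pairs out of ten the change stays at 0.3 kcal/mol or less; for the 299 pairs that can be ranked in electronic energy, the ranking in the zero-point-corrected energy is the same in 292, reversed in none and too close to call in 7; the pairs counted for the class include this pair.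

On a further pair from this class, take the difference in the zero-point-corrected energy to be its value in electronic energy: within 0.3 kcal/mol of that value eight times out of ten; of the 299 ranked pairs the ranking survives in 292; one reaction energy alone shifts by 3.5 kcal/mol in the median, at least double the 0.2 kcal/mol of a difference; the accuracy of the harmonic treatment is not what these counts test.

In this pair the difference changes by 0.3 kcal/mol, within the rule's 0.3 kcal/mol; no ranking can be given in electronic energy; in the zero-point-corrected energy the hydrogen member is the lower.

How often such an estimate holds was counted on some computed cases of the class; for further cases it may hold less often.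

The electronic reaction energies are better taken from ωB97M-V/def2-TZVP, which on the same geometries gives +17.0 kcal/mol for the trifluoromethyl member and +16.6 kcal/mol for the hydrogen member.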